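The groups on the reacting atoms can be read straight off the drawing: `[BH3-:1][NH3+:4].C[C:8](C)=[N:5]c1ccccc1F>>[BH2:1][NH2:4].C[CH:8](C)[NH:5]c1ccccc1F`. As drawn, from left to right, this step is a transfer of two hydrogens from an amine borane to an imine.

Take the amine borane, `[BH3-:1][NH3+:4]`, to start with. B1 carries three hydrogens, H1 among them, and a formal minus charge. N4 carries three hydrogens, H4 among them, and a formal plus charge. Nothing but hydrogen sits on either atom, apart from the bond that joins B1 to N4.

The imine, `C[C:8](C)=[N:5]c1ccccc1F`, has its double bond between C8 and N5. C8 bears two methyl groups and no hydrogen. N5 bears a benzene ring and no hydrogen, and that ring has a fluorine on the carbon next to the one joined to N5.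

Six atoms take part: B1, N4, H1 and H4 in the amine borane, C8 and N5 in the imine. The amine borane gives up one hydrogen from each of its two central atoms, and the imine takes one on each end of its double bond. On the boron side, B1-H1 breaks and H1-C8 forms. On the nitrogen side, H4-N4 breaks and H4-N5 forms. C8-N5 drops to a single bond.

The fluorine, the benzene ring and the two methyl groups stay where they are. The amine that results, `C[CH:8](C)[NH:5]c1ccccc1F`, has four neighbours on C8 and a new hydrogen on N5. The other product, `[BH2:1][NH2:4]`, keeps two hydrogens on B1 and two on N4, and neither atom carries a formal charge any more. The bond between those two atoms is drawn single on both sides.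

In this class two molecules meet at the saddle point; level, geometries and harmonic frequencies: B3LYP-D3(BJ)/def2-SVP, gas phase; both barriers count from the separated molecules. Vibrations keep half a quantum each even at absolute zero: the zero-point energy; its change on the way to the saddle point goes into the barrier. A correction of -1.1 kcal/mol leads from 4.8 kcal/mol in electronic energy to 3.7 kcal/mol with zero-point energy. 49 reactions counted for the class: a median correction of -1.3 kcal/mol, four in five between -1.9 kcal/mol and -0.8 kcal/mol. Taking 1.3 kcal/mol off the electronic barrier of each of these reactions gave the one with zero-point energy to within 0.6 kcal/mol in at least four cases in five: the margin to keep. 4.8 kcal/mol less 1.3 kcal/mol leaves 3.5 kcal/mol; computed: 3.7 kcal/mol; the gap, 0.2 kcal/mol, lies inside the margin. With the geometries unchanged, a better level, ωB97M-V/def2-TZVP, gives this step an electronic barrier of 13.3 kcal/mol.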